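`CC(C)O[C:2]1=[CH:6][C@H:1]2O[C@@H:4]1[CH:9]=[CH:8]2`

The bonds to settle are C1-C6 and C4-C2, which both break in this step: `CC(C)O[C:2]1=[CH:6][C@H:1]2O[C@@H:4]1[CH:9]=[CH:8]2>>CC(C)O[C:2]#[CH:6].o1[cH:1][cH:8][cH:9][cH:4]1`. The step drawn here, read from left to right, is a retro-Diels-Alder loss of an alkyne from a 7-oxanorbornadiene to a furan.

The starting molecule is a bicycle with seven ring atoms. C1 and C4 are its bridgeheads, and each carries one hydrogen. Three bridges join them. One is the single oxygen atom, bonded to both C1 and C4. Another is the pair C2 and C6, joined by a double bond, with C6 bonded to C1 and C2 bonded to C4. The remaining bridge is the pair C8 and C9, also joined by a double bond, with C8 bonded to C1 and C9 bonded to C4. C2 carries the isopropoxy group, attached through its oxygen, and this is the one substituent on the skeleton. C6, C8 and C9 each carry one hydrogen. The two carbon bridges and the bridgeheads make up a six-membered ring through C1, C6, C2, C4, C9 and C8, and the oxygen atom spans that ring from C1 to C4.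

Now the changes. C1-C6 breaks and C4-C2 breaks, and that takes the C2 and C6 pair off the skeleton as a molecule of its own. C2-C6 rises to a triple bond. C1-C8 rises to a double bond, and C9-C4 rises to a double bond. C8-C9 drops to a single bond. Both carbon-oxygen bonds at C1 and C4 stay in place. The two products are an alkyne, with the isopropoxy group on C2 and one hydrogen on C6, and furan, a five-membered ring of oxygen, C1, C8, C9 and C4 with one hydrogen on each carbon.

Counted from the reactant at its lowest located minimum; in this class one molecule passes through the saddle point; all at B3LYP-D3(BJ)/def2-SVP in the gas phase, the geometries and harmonic frequencies too. Zero-point energy is what a molecule's vibrations keep at absolute zero; a barrier takes in its change from starting point to saddle point. A correction of -2.9 kcal/mol leads from 42.6 kcal/mol in electronic energy to 39.7 kcal/mol with zero-point energy. In the 196 reactions counted for this class the median correction is -2.9 kcal/mol, four in five from -3.4 kcal/mol to -2.3 kcal/mol. A margin of 0.6 kcal/mol around the electronic barrier less 2.9 kcal/mol took in at least four in five of these reactions: keep it for a further reaction. For this reaction the median correction gives 39.7 kcal/mol, the computed barrier 39.7 kcal/mol: a gap of 0.0 kcal/mol, inside the margin.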